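Problem. For the step `[H]/N=[C:3]1\CN(N)[CH:6]1/[CH:2]=[N:8]/[H]>>[H]/N=[C:3]1\CN(N)[CH:6]=[CH:2][NH:8]1`, how high is the barrier, and how long are the forming bond N8-C3 and the breaking bond C3-C6 at the transition state? The convention is this: unless something else is named, an energy here is an electronic energy at B3LYP-D3/TZVP in the gas phase, and a barrier is counted from the reactant as the data set optimised it on its own. Bond orders and charges are ours, at B3LYP-D3(BJ)/def2-SVP on the geometries of the RGD1 data set; the energies are that set's own, at B3LYP-D3/TZVP; the set assigned the saddle point to this reaction with a trained classifier, and it reports no path followed from it at a DFT level.

Solution. The drawn structures come first. The reactant `[H]/[N:8]=[CH:2]/[CH:6]1/[C:3](=N/[H])CN1N` holds a ring of four atoms, in which C3 and C6 are neighbours. C3 carries an imine group outside the ring. C6 carries a side chain, made of C2 and the imine nitrogen N8. In the product `[H]/N=[C:3]1\CN(N)[CH:6]=[CH:2][NH:8]1` the ring has six atoms, and C3 is bonded to N8 while C3 and C6 are no longer bonded. Two bonds therefore change as drawn: N8-C3 forms and C3-C6 breaks. Beside them, C6-C2 rises to a double bond and N8-C2 drops to a single bond. The four reacting atoms C3, C6, C2 and N8 make up a ring of four at the transition state, and C3 sits there between the atom that it leaves and the atom that it joins.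

What would one expect for the two lengths? The forecaster reasoned that one carbon would have to bridge two atoms standing in a one-three relation to each other. It reasoned that both changing bonds should therefore be stretched and alike in length, and it expected the breaking bond to be somewhat the longer.

The saddle point shows 1.80 Å for N8-C3 and 1.98 Å for C3-C6 at the transition state. On the forming bond: the forecast of 2.10 Å for N8-C3 came out 0.30 Å too long. On the breaking bond: the forecast of 2.15 Å for C3-C6 came out 0.17 Å too long.

How far has each bond come at these lengths? A word on the measures: the charges are IAO charges and the bond orders are of Wiberg's kind, in the IAO basis, at B3LYP-D3(BJ)/def2-SVP on the data set's geometries. The calculation gives a bond order of 0.55 for N8-C3 at the transition state and a bond order of 0.49 for C3-C6. On their shares of change: C3-C6 and N8-C3 are about equally far along at the transition state. For the place of the saddle point between the two sides, the saddle point is central. The two bonds that only change in order stand at a bond order of 1.12 for C6-C2 at the transition state and a bond order of 1.75 for N8-C2.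

What would one expect for the height of the barrier? The forecaster thought that the imine group on C3 would make this carbon electrophilic, so that the lone pair on N8 could attack it. It reasoned that such a polar transition state should cost less than a purely pericyclic shift of carbon would. The forecaster argued that the hydrazine-type nitrogen next to C6 would feed electron density into the growing double bond and would help C6 to let go of C3. It expected the opening of the small ring to help as well, but it thought that the energy released in the product would do little for the barrier.

The charges speak to the polar picture: the calculation gives a charge of 0.24 e on C3 at the transition state, a charge of -0.22 e on C6 and a charge of -0.28 e on N8.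

For the climb itself the calculation gives a 62.9 kcal/mol barrier in electronic energy at B3LYP-D3/TZVP in the gas phase (above the reactant as the data set optimised it on its own). On the barrier: the blind forecast of 32.0 kcal/mol for the barrier in electronic energy at B3LYP-D3/TZVP in the gas phase (above the reactant as the data set optimised it on its own) came out 30.9 kcal/mol too low.

The two sides of the step are set against each other by a reaction energy of -30.6 kcal/mol in electronic energy at B3LYP-D3/TZVP in the gas phase (between the molecules of the two sides, each as the data set optimised it on its own). For the way back the calculation gives a reverse barrier of 93.5 kcal/mol in electronic energy at B3LYP-D3/TZVP in the gas phase (above the product as the data set optimised it on its own).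

Answer: a barrier of 62.9 kcal/mol in electronic energy at B3LYP-D3/TZVP in the gas phase (above the reactant as the data set optimised it on its own); N8-C3 at 1.80 Å and C3-C6 at 1.98 Å at the transition state.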